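A synthetic chemist starts from the drawing: `C[C:1]1=[C:8](c2cccc(F)c2)[N:7](C)[C:9](=[O:5])[C:4]1=O>>C[C:1](/[C:8](c1cccc(F)c1)=[N:7]/C)=[C:4]=O.[C-:9]#[O+:5]`. The forecaster pictured C9 leaving as carbon monoxide, and it reasoned that C4 would end up as the ketene carbon and N7 as the imine nitrogen. The step drawn here, read from left to right, is a loss of carbon monoxide from a pyrrole-2,3-dione to an imidoylketene.

The ring on the left has five atoms: N7, C9, C4, C1 and C8. C9 carries O5, and C4 carries a carbonyl oxygen of its own, so two carbonyl carbons sit next to each other. N7 and C1 each carry a methyl group, and C8 carries the fluorophenyl ring. On the right stand an open chain with a ketene at one end and an imine in the middle, and free carbon monoxide. Two ring bonds break, N7-C9 and C9-C4. N7-C8 rises to a double bond, C4-C1 rises to a double bond, C9-O5 rises to a triple bond, and C1-C8 drops to a single bond.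

The forecaster judged the two breaking bonds to be very different. The forecaster reasoned that C9-C4 was weak because its two carbonyl carbons repelled each other. The forecaster argued that N7-C9 was an amide bond held firm by the nitrogen lone pair feeding into the carbonyl. It expected a transition state with C9-C4 stretched a long way toward rupture and N7-C9 stretched only moderately. The forecaster reasoned that one bond largely broken and the other partly broken would put the transition state in the middle of the path. It judged that the ring would still be recognisable at that point and that the ketene would not yet be linear. The forecaster judged that this ring would need heating but would give up its carbon monoxide readily, and it expected a barrier to suit.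

Now to the calculation. What I want to know is how high the climb is. A word on the bookkeeping: barriers are counted from the reactant at its lowest located minimum; unless something else is named they are given in free energy (low modes after Grimme, 1 M), in the gas phase, at PBE0-D3(BJ)/def2-TZVP//B3LYP-D3(BJ)/def2-SVP. For this ring the calculation gives a 49.1 kcal/mol barrier in free energy (low modes after Grimme, 1 M) above the reactant at its lowest located minimum at PBE0-D3(BJ)/def2-TZVP//B3LYP-D3(BJ)/def2-SVP in the gas phase. The blind forecast of 32.0 kcal/mol for the barrier in free energy (low modes after Grimme, 1 M) above the reactant at its lowest located minimum at PBE0-D3(BJ)/def2-TZVP//B3LYP-D3(BJ)/def2-SVP in the gas phase was 17.1 kcal/mol too low. For the step from end to end it gives a reaction energy of 28.9 kcal/mol in free energy (low modes after Grimme, 1 M) between the separate, relaxed molecules of the two sides at PBE0-D3(BJ)/def2-TZVP//B3LYP-D3(BJ)/def2-SVP in the gas phase.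

Next I look at the shape of the climb and at the two ring bonds that have to go. The path has a single stage. On the nitrogen side the optimised structures have N7-C9 measuring 1.39 Å at the reactant end of the path and N7-C9 measuring 2.11 Å at the transition state. The forecast of 1.68 Å for N7-C9 was 0.43 Å too short. Between the two carbonyl carbons they have C9-C4 measuring 1.56 Å at the reactant end of the path and C9-C4 measuring 2.29 Å at the transition state. The forecast of 2.15 Å for C9-C4 was 0.14 Å too short, which counts as a hit.

How far have the bonds come at the top of the climb? One convention applies from here on: bond orders are Wiberg bond orders in the IAO basis and charges are IAO charges, at B3LYP-D3(BJ)/def2-SVP. The bond order of C9-C4 at the transition state, 0.23, is smaller than that of N7-C9, 0.31. In the chain that is opening, the calculation has a bond order of 1.68 for N7-C8 at the transition state, a bond order of 1.49 for C4-C1 and a bond order of 1.14 for C1-C8. The departing carbon monoxide unit shows a bond order of 2.33 for C9-O5. Then comes the progress of the two breaking bonds. N7-C9 has made 75% of its change in bond order, and C9-C4 has made 74% of its change in bond order. The pair shows a synchronicity of 1.00 at the transition state. The two breaking bonds have made 74% of their change in bond order on average at the transition state. The blind forecast that the transition state would be central does not hold: this is a late transition state. PBE0-D3(BJ)/def2-TZVP puts this step's reaction energy too high: on the same geometries ωB97M-V/def2-TZVP gives +17.7 kcal/mol in free energy. On the same geometries ωB97M-V/def2-TZVP puts this step's barrier 5.9 kcal/mol lower than PBE0-D3(BJ)/def2-TZVP does.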